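In the reaction `CO[C:6](=[O:4])[CH-:2][N+:7]#[C:9]c1cccc(C#N)c1>>CO[c:6]1[o:4][c:9](-c2cccc(C#N)c2)[n:7][cH:2]1`, a methyl ester group and a cyanophenyl ring stand at the two ends of the reacting chain of atoms. As drawn, from left to right, this step is a ring closure of a C-acyl nitrile ylide to an oxazole. The ester group contributes two of the reacting atoms: its carbonyl carbon C6, which also bears the methoxy group, and its carbonyl oxygen O4, joined to C6 by a double bond. On its other side C6 is bonded to C2, a carbon with one hydrogen and the formal negative charge. C2 is bonded to N7, which carries the formal positive charge and is joined by a triple bond to C9. C9 has two neighbours in the reactant, N7 and the aryl ring, and in that ring the cyano group stands meta to C9. Read in sequence, O4, C6, C2, N7 and C9 form an open chain of five atoms, with O4 and C9 at its ends. The new bond is C9-O4, which joins those ends and closes a five-membered ring. In the same step, C6-O4 drops to a single bond, C2-C6 rises to a double bond, and C9-N7 goes from a triple bond to a double bond. In the product `CO[c:6]1[o:4][c:9](-c2cccc(C#N)c2)[n:7][cH:2]1`, every atom is formally neutral: C6 bears the methoxy group, C9 bears the aryl ring, and C2 bears its hydrogen. Gas phase, electronic energies, barriers from the reactant at its lowest located minimum; the geometries come from B3LYP-D3(BJ)/def2-SVP. The barrier of this step: 7.2 kcal/mol at M06-2X/def2-TZVP; 6.0 kcal/mol at ωB97M-V/def2-TZVP; the move, -1.2 kcal/mol. The moves of 53 steps computed alike in its class have the median -1.9 kcal/mol; eight of ten of those steps lie between -3.2 kcal/mol and -1.3 kcal/mol: this step lies over the upper end of that span. For a next step of this class computed alike: add the class's median to the barrier at M06-2X/def2-TZVP and allow for 1.3 kcal/mol: in eight of ten or more of these steps the sum lay that near the barrier at ωB97M-V/def2-TZVP. Left as they are, this step's two barriers are 1.2 kcal/mol apart; once the median is added the distance is 0.7 kcal/mol (the sum: 5.3 kcal/mol): within the allowance; that allowance is the span's longer side from the median: a step can lie beyond the end nearer the median and within the allowance. This step is one of the 53 steps counted.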